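Let us put the step on the board: `CCOC(=O)[C:8]([CH-:5][N+:1]#[C:3]C)=[C:9](C)[CH3:10]>>CCOC(=O)/[C:8](=[CH:5]/[N:1]=[CH:3]/C)[C:9](C)=[CH2:10]`. We start with the groups around the reacting atoms. C3 is the nitrile carbon and carries a methyl group. N1 joins it to C5, and the drawing puts a formal positive charge on N1 and a formal negative charge on C5. C5 is bonded to C8, which carries the ethyl ester group, and C8 is double-bonded to C9, which holds two methyl groups. C10 is one of those two methyl carbons, and H10 is the hydrogen on it that moves.

As drawn, from left to right, this step is a [1,6] shift of hydrogen from a methyl group, cis to the dipole on the far carbon of the vinyl group, to the nitrile carbon of a C-vinyl nitrile ylide, giving a 2-azatriene. As drawn, H10-C10 breaks and H10-C3 forms. In the same step, C10-C9 rises to a double bond, C9-C8 drops to a single bond, C8-C5 rises to a double bond and N1-C3 drops from a triple to a double bond.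

How high is the saddle point of this shift? And which number do we mean when we say "the barrier"? We need a convention on the board: here the level is ωB97M-V/def2-TZVP//B3LYP-D3(BJ)/def2-SVP in the gas phase, energies are told in electronic energy and a barrier is measured from the reactant at its lowest located minimum, save where something else is named.

The calculation gives an 11.8 kcal/mol barrier above the reactant at its lowest located minimum, in electronic energy at ωB97M-V/def2-TZVP//B3LYP-D3(BJ)/def2-SVP in the gas phase. Zero-point energy comes next, with a 9.9 kcal/mol barrier above the reactant at its lowest located minimum, in electronic energy with zero-point energy at ωB97M-V/def2-TZVP//B3LYP-D3(BJ)/def2-SVP in the gas phase. At B3LYP-D3(BJ)/def2-SVP in the gas phase, electronic energy with zero-point energy in place of electronic energy lowers the barrier, counted from the reactant at its lowest located minimum, by 1.9 kcal/mol. Enthalpy takes us to a 9.0 kcal/mol barrier above the reactant at its lowest located minimum, in enthalpy at ωB97M-V/def2-TZVP//B3LYP-D3(BJ)/def2-SVP in the gas phase. At B3LYP-D3(BJ)/def2-SVP in the gas phase, enthalpy in place of electronic energy lowers the barrier, counted from the reactant at its lowest located minimum, by 2.8 kcal/mol. The harmonic free energy stands at an 11.4 kcal/mol barrier above the reactant at its lowest located minimum, in free energy (harmonic, 1 atm) at ωB97M-V/def2-TZVP//B3LYP-D3(BJ)/def2-SVP in the gas phase. With the low modes treated after Grimme, we write down a 10.9 kcal/mol barrier above the reactant at its lowest located minimum, in free energy (low modes after Grimme, 1 atm) at ωB97M-V/def2-TZVP//B3LYP-D3(BJ)/def2-SVP in the gas phase. At B3LYP-D3(BJ)/def2-SVP in the gas phase, free energy (low modes after Grimme, 1 atm) in place of electronic energy moves the barrier, counted from the reactant at its lowest located minimum, by 0.9 kcal/mol: the two values count as about the same.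

What about the standard state? A standard state names the fixed reference concentration or pressure at which every dissolved species is counted in a free energy. The switch of standard state brings a 10.9 kcal/mol barrier above the reactant at its lowest located minimum, in free energy (low modes after Grimme, 1 M) at ωB97M-V/def2-TZVP//B3LYP-D3(BJ)/def2-SVP in the gas phase. Its harmonic counterpart is an 11.4 kcal/mol barrier above the reactant at its lowest located minimum, in free energy (harmonic, 1 M) at ωB97M-V/def2-TZVP//B3LYP-D3(BJ)/def2-SVP in the gas phase.

From where do we count? We have one molecule here, and the minimum at the reactant end of the path is a starting point of its own. Counted from there, the climb comes out as an 11.8 kcal/mol barrier above the minimum at the reactant end of the path, in electronic energy at ωB97M-V/def2-TZVP//B3LYP-D3(BJ)/def2-SVP in the gas phase.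

And where does the step lead? The step carries a -26.9 kcal/mol reaction energy between the minima at the two ends of the path, in electronic energy at ωB97M-V/def2-TZVP//B3LYP-D3(BJ)/def2-SVP in the gas phase. Its companion value is a -21.6 kcal/mol reaction energy between the minima at the two ends of the path, in electronic energy at B3LYP-D3(BJ)/def2-SVP in the gas phase.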